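Exam question: for the step `c1ccc([N+:6](=[CH2:9])[O-:8])cc1.FC[C:5]#[CH:4]>>FC[C:5]1=[CH:4][O:8][N:6](c2ccccc2)[CH2:9]1`, how high is the barrier at each level of theory, and by how much does it differ from one level to the next?

The ring in which the bonds change holds five atoms at the saddle point: C9, N6, O8, C4 and C5. On the left of the arrow, N6 carries the phenyl ring and the formal positive charge, and it is joined to C9 by a double bond and to O8, which carries the formal negative charge. C5 and C4 are the two carbons of the triple bond; C5 bears the fluoromethyl group and C4 bears a hydrogen. Two bonds form, C9-C5 and O8-C4. C9-N6 drops to a single bond. C5-C4 ends as the double bond of the new ring, and N6 stays bonded to O8 and to the phenyl ring.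

As drawn, from left to right, this step is a 1,3-dipolar cycloaddition of a nitrone to an alkyne.

The saddle point and the minima on both sides were optimised at B3LYP-D3(BJ)/def2-SVP, and every other level named below is a single point on those geometries. Two questions are open. How high is the barrier at each of the other levels? And what separates each of them from the geometry's own level? Unless the sentence names something else, read every energy as electronic energy at B3LYP-D3(BJ)/def2-SVP in the gas phase and every barrier as measured from the separated molecules.

The starting figure for this saddle point is a 2.4 kcal/mol barrier at B3LYP-D3(BJ)/def2-SVP in the gas phase, in electronic energy, above the separated molecules. The first single point gives a 9.0 kcal/mol barrier at B3LYP/def2-SVP//B3LYP-D3(BJ)/def2-SVP in the gas phase, in electronic energy, above the separated molecules. The second single point yields a 4.3 kcal/mol barrier at M06-2X/6-31G(d)//B3LYP-D3(BJ)/def2-SVP in the gas phase, in electronic energy, above the separated molecules. The third brings a 9.5 kcal/mol barrier at ωB97X-D/6-311+G(d,p)//B3LYP-D3(BJ)/def2-SVP in the gas phase, in electronic energy, above the separated molecules.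

Now the reaction energies, from the two starting molecules to the ring. The geometry's own level gives a -57.2 kcal/mol reaction energy at B3LYP-D3(BJ)/def2-SVP in the gas phase, in electronic energy, between the separate, relaxed molecules of the two sides. The first single point yields a -52.1 kcal/mol reaction energy at B3LYP/def2-SVP//B3LYP-D3(BJ)/def2-SVP in the gas phase, in electronic energy, between the separate, relaxed molecules of the two sides. The second brings a -60.5 kcal/mol reaction energy at M06-2X/6-31G(d)//B3LYP-D3(BJ)/def2-SVP in the gas phase, in electronic energy, between the separate, relaxed molecules of the two sides. The third gives a -54.7 kcal/mol reaction energy at ωB97X-D/6-311+G(d,p)//B3LYP-D3(BJ)/def2-SVP in the gas phase, in electronic energy, between the separate, relaxed molecules of the two sides.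

That leaves the second question, taken in the same order of levels and for the barrier alone. At B3LYP-D3(BJ)/def2-SVP, in electronic energy, the D3(BJ) dispersion term lowers the barrier, counted from the separated molecules, by 6.6 kcal/mol. Turning to the second single point, set against B3LYP-D3(BJ)/def2-SVP, M06-2X/6-31G(d)//B3LYP-D3(BJ)/def2-SVP raises the barrier, counted from the separated molecules, by 1.9 kcal/mol; both barriers are in electronic energy in the gas phase. And for the third single point, set against B3LYP-D3(BJ)/def2-SVP, ωB97X-D/6-311+G(d,p)//B3LYP-D3(BJ)/def2-SVP raises the barrier, counted from the separated molecules, by 7.1 kcal/mol; both barriers are in electronic energy in the gas phase.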